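`N[C:4](=O)[C:8](=[O:7])[NH:1][OH:3]`

A: C8 carries the carbonyl oxygen O7 and stands between two groups. On one side is C4, the carbon of an amide group with its own amino nitrogen and carbonyl oxygen. On the other side is N1, which bears the hydrogen H1 and the hydroxyl oxygen O3. As drawn, the step is `N[C:4](=O)[C:8](=[O:7])[NH:1][OH:3]>>N[C:4](=O)[N:1]=[C:8]=[O:7].[OH2:3]`.

B: What has to happen to get from the left side to the right?

A: O3-H1 and N1-C4 form, while N1-H1, C8-C4 and N1-O3 break. N1-C8 rises to a double bond.

B: So the amide carbon changes its partner?

A: Yes. On the right, N1 stands between C4 and C8, and the second product is `O`.

B: What would one expect from the structures alone?

A: The forecaster judged the amide carbon a poor migrating group. It reasoned that the oxygen leaving N1 must take up a proton in the same event. It concluded that both features should push the barrier up.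

B: And in what order should the bonds move?

A: The forecaster argued that the stretching of N1-O3 and C8-C4 should be the core of the rearrangement. It reasoned that H1 would cross to O3 only once that oxygen had departed far enough to be basic. So it expected C8-C4 to loosen first and N1-H1 to break afterward, largely on the downhill side.

B: What shape should the path have then?

A: The forecaster pictured two stages through a single transition state: migration with cleavage of N1-O3, then the proton transfer that completes the water molecule. It expected that transition state to be central, with the heavy-atom bonds partway changed and the overall reaction neither strongly uphill nor strongly downhill.

B: Then let us follow the path. On what footing do the energies stand?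

A: What follows is electronic energy at B3LYP-D3(BJ)/def2-SVP in the gas phase wherever nothing else is named, with each barrier counted from the minimum at the reactant end of the path. By bond order is meant the Wiberg bond order in the IAO basis.

B: Where does the saddle point lie?

A: In the calculation, the transition state comes at 10% of the stretch of the path in which the bonds change.

B: What is there to see in the molecule at that point?

A: Watch the two bonds to H1, the bond from N1 to O3, and the two bonds at C4. At 10% of the stretch of the path in which the bonds change the electronic energy at B3LYP-D3(BJ)/def2-SVP in the gas phase is 60.0 kcal/mol above the minimum at the reactant end of the path, with O3-H1 at 1.17 Å (bond order 0.42), N1-C4 at 2.38 Å (0.03), N1-H1 at 1.23 Å (0.43), C8-C4 at 1.59 Å (0.80), N1-O3 at 1.75 Å (0.77).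

B: How high is that saddle point?

A: The calculation gives a barrier in electronic energy above the minimum at the reactant end of the path at B3LYP-D3(BJ)/def2-SVP in the gas phase that comes to 60.0 kcal/mol. Beside it stands a barrier in electronic energy above the minimum at the reactant end of the path at ωB97M-V/def2-TZVP//B3LYP-D3(BJ)/def2-SVP in the gas phase that comes to 62.5 kcal/mol. On the height, the blind forecast of 45.0 kcal/mol for the barrier in electronic energy above the minimum at the reactant end of the path at B3LYP-D3(BJ)/def2-SVP in the gas phase was 15.0 kcal/mol too low.

B: And its place on the path?

A: The blind forecast that the transition state would be central does not hold: judged by how far the bond changes have come, the transition state is early.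

B: How do the bonds stand against each other at that point?

A: N1-H1 and O3-H1 are about equally far along at the transition state. At the transition state, C8-C4 is less advanced than N1-H1. In the same structure, at the transition state, N1-O3 is further along than N1-C4.

B: Do the bonds change together or one after the other?

A: The blind forecast that C8-C4 would change before N1-H1 along the path does not hold: along the path C8-C4 lags behind N1-H1. N1-H1 reaches half of its change at 10% of the stretch of the path in which the bonds change, and C8-C4 reaches half of its change at 48% of that stretch. N1-O3 reaches half of its change at 24% of that stretch. N1-C4 reaches half of its change at 75% of that stretch.

B: Can the two bonds at C4 be placed against each other?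

A: Yes. Along the path C8-C4 changes before N1-C4.

B: And the shape of the path as a whole?

A: The blind forecast that the path would run in two stages holds: the path runs in two stages through a single transition state, with no minimum between them.

B: What is there to look at further along?

A: The eye goes to C4, which sits between C8 and N1 in this part of the path. The bonds to H1 and O3 are worth a glance there as well. At 74% of the stretch of the path in which the bonds change the electronic energy at B3LYP-D3(BJ)/def2-SVP in the gas phase is 11.3 kcal/mol above the minimum at the reactant end of the path, with O3-H1 at 0.97 Å (bond order 0.88), N1-C4 at 1.94 Å (0.47), N1-H1 at 2.49 Å (0.00), C8-C4 at 2.06 Å (0.14), N1-O3 at 2.46 Å (0.02). The point at 74% of that stretch is not the path's end: its energy stands 49.5 kcal/mol above the minimum at the product end of the path. For the step the calculation gives a reaction energy of -38.2 kcal/mol in electronic energy between the minima at the two ends of the path at B3LYP-D3(BJ)/def2-SVP in the gas phase. At this level, the overall reaction runs further downhill than the forecaster expected.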